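In `[H]/[N:2]=[C:4](/C)[CH:3]=[C:6]=O>>C[C@:4]12[C:6](=O)[C@H:3]1[NH:2]2`, C4 carries a methyl group and is double-bonded to N2, which bears one hydrogen; the neighbouring C3 bears one hydrogen and is double-bonded to C6, and C6 in turn is double-bonded to oxygen. In this step, as in every member of its class, a carbon-carbon bond forms, a carbon-nitrogen bond forms, a carbon-carbon double bond becomes a single bond and a carbon-nitrogen double bond becomes a single bond; the members are steps that start from one molecule, all from a public data set and recomputed here. Membership goes by the changing bonds and by which of them share an atom, not by what else the molecule bears; the largest member has 9 non-hydrogen atoms. The reactant is an open chain, an imine unit joined directly to a ketene unit. C6 is the central carbon of the ketene unit, with one double bond to C3 and one to oxygen. In this step a new bond C4-C6 forms between the imine carbon and the central ketene carbon, and a new bond C3-N2 forms between the imine nitrogen and the ketene carbon that bears hydrogen. C3-C6 drops to a single bond, and C4-N2 drops to a single bond. The product holds two three-membered rings, one made of C3, C4 and C6 and one made of C3, C4 and N2, and the two rings share the bond between C3 and C4. C4 now bears the methyl group and three ring bonds, C3 its hydrogen and three ring bonds, N2 its hydrogen and two ring bonds, and C6 the carbonyl oxygen and two ring bonds. In this class one molecule passes through the saddle point; its barriers here are measured from the minimum at the reactant end of the path, at B3LYP-D3(BJ)/def2-SVP, gas phase, on that level's own geometries and harmonic frequencies. To the electronic barrier is added the change in zero-point energy, the energy that a molecule's vibrations keep even at absolute zero. This step's barrier: 79.6 kcal/mol in electronic energy, 77.7 kcal/mol with zero-point energy; the correction is -1.9 kcal/mol. Over 77 counted steps of the class: a median correction of -1.9 kcal/mol, -2.8 kcal/mol to -0.5 kcal/mol for four in five; this step's correction lies inside that range. On a further step of the class take 1.9 kcal/mol off the electronic barrier and keep a margin of 1.4 kcal/mol: that held in at least four of five counted steps. For this step the median correction gives 77.7 kcal/mol, the computed barrier 77.7 kcal/mol: a gap of 0.0 kcal/mol, inside the margin.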